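Which bonds have to be made and broken in `[BH3-:1][NH3+:4].COC(OC)/[CH:6]=[N:7]/C>>[BH2:1][NH2:4].COC(OC)[CH2:6][NH:7]C`, and what does the calculation give for the barrier of this step? The step drawn here, read from left to right, is a transfer of two hydrogens from an amine borane to an imine.

The bonds to be made are H4-N7 and H1-C6; the bonds to be broken are H4-N4 and B1-H1, and C6-N7 drops to a single bond in the same step. The amine borane `[BH3-:1][NH3+:4]` consists of B1 and N4, joined by a single bond, with hydrogens as the only other atoms. B1 carries a formal negative charge and three hydrogens, H1 among them. N4 carries a formal positive charge and three hydrogens, H4 among them. The imine `C/[N:7]=[CH:6]/C(OC)OC` has its double bond between C6 and N7. C6 bears one hydrogen and a carbon that holds two methoxy groups. N7 bears a methyl group and has no hydrogen. The two methoxy groups and the methyl group lie outside the bonds that change, and these bonds all run among B1, N4, C6, N7, H4 and H1. H1 starts on boron and ends on the carbon of the double bond, while H4 starts on the nitrogen of the amine borane and ends on the nitrogen of the imine. In the product `C[NH:7][CH2:6]C(OC)OC`, C6 now bears two hydrogens, and N7 bears a methyl group and the former H4. The other product is `[BH2:1][NH2:4]`: B1 and N4 each bear two hydrogens, and both are formally neutral.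

Gas phase, electronic energies, barriers from the separated molecules; the geometries come from B3LYP-D3(BJ)/def2-SVP. Between B3LYP/def2-SVP and B3LYP-D3(BJ)/def2-SVP this step's barrier moves by -8.0 kcal/mol: from 11.4 kcal/mol to 3.4 kcal/mol. For that change the class's median is -7.4 kcal/mol over 52 steps computed alike; eight of ten lie between -8.0 kcal/mol and -6.5 kcal/mol; this step lies at the lower edge of that span. What to allow for on a next step of this class computed alike: 0.9 kcal/mol around the barrier at B3LYP/def2-SVP with the class's median added, as in eight of ten or more of these steps. This step's own sum, 4.0 kcal/mol, misses its barrier at B3LYP-D3(BJ)/def2-SVP by 0.6 kcal/mol: within the allowance; with nothing added the two barriers lie 8.0 kcal/mol apart; this step is itself among the 52 steps counted. This step's barrier is better taken from ωB97M-V/def2-TZVP, which on the same geometries gives 12.0 kcal/mol.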